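`C/[CH:9]=[CH:5]\N.C[CH2:3][CH:2]=O`

What happens in this step, how far is its barrier corrected, and what margin do I keep on a further step?

Let us begin with the ring of four reacting atoms at the saddle point, C2, C3, C5 and C9, in the reaction `C/[CH:9]=[CH:5]\N.C[CH2:3][CH:2]=O>>C[CH:9]([CH:5](N)[CH:2]=O)[CH2:3]C`. Two carbon-carbon bonds form, a carbon-carbon bond breaks and a carbon-carbon double bond becomes a single bond: this pattern the step shares with the other members of its class, steps that start from two molecules, all from a public data set, all recomputed at one level. In the steps of one class the same bonds change and the same ones share an atom; the members have at most 10 non-hydrogen atoms.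

One molecule, `C/[CH:9]=[CH:5]\N`, is an enamine: C5 bears the amino group and one hydrogen, C9 bears a methyl group and one hydrogen, and the two carbons share the double bond C5-C9, with the amino and methyl groups drawn cis across it. The other molecule, `C[CH2:3][CH:2]=O`, is propanal: its aldehyde carbon C2 bears the oxygen and one hydrogen and is bonded to the methylene carbon C3, which carries a methyl group. C3-C2 breaks, and this parts propanal into an ethyl fragment around C3 and a formyl fragment around C2. C3-C9 forms and joins the ethyl fragment to the enamine's methyl-bearing carbon. C2-C5 forms and joins the formyl fragment to its amino-bearing carbon. C5-C9 drops to a single bond. In the open-chain product `C[CH2:3][CH:9](C)[CH:5](N)[CH:2]=O`, C9 now bears an ethyl group through C3 beside its methyl group, and C5 now bears a formyl group through C2 beside its amino group.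

In this class two molecules meet at the saddle point; level, geometries and harmonic frequencies: B3LYP-D3(BJ)/def2-SVP; ideal gases, 298.15 K, 1 atm each; barriers count from the separated molecules. The Gibbs free energy of activation is the electronic barrier plus the changes in zero-point energy and thermal enthalpy, plus the entropy term, which is minus the temperature times the change in entropy. The electronic barrier of this step, 63.7 kcal/mol, becomes 78.4 kcal/mol in free energy: the correction amounts to +14.7 kcal/mol. Taken alone the entropy term amounts to +14.6 kcal/mol; joining two freely moving molecules into one unit at the saddle point trades translation and rotation for vibration. In the 186 steps counted for this class the median correction is +13.8 kcal/mol, four in five from +12.2 kcal/mol to +15.2 kcal/mol; this step's correction lies inside that range. For a further step of the class: its electronic barrier plus 13.8 kcal/mol, margin 1.6 kcal/mol: enough in at least four of five counted steps. On this step the rule predicts 77.5 kcal/mol, the calculation finds 78.4 kcal/mol, 0.9 kcal/mol away, inside the margin.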